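Look at the drawing first: `O=[N+]([O-])c1ccc([C:8]#[N+:9][CH2-:1])cc1.C/[CH:5]=[CH:3]\C=O>>C[C@@H:5]1[CH2:1][N:9]=[C:8](c2ccc([N+](=O)[O-])cc2)[C@@H:3]1C=O`. C8 carries a para-nitrophenyl ring. C3 carries the aldehyde group and C5 carries a methyl group, and these two groups stand cis on the double bond C3-C5. C1 is a methylene end drawn with a minus sign. It sits on N9, which is drawn with a plus sign and a triple bond to C8. Partner A is `[CH2-:1][N+:9]#[C:8]c1ccc([N+](=O)[O-])cc1`, which bears C1, C8 and N9, and partner B is `C/[CH:5]=[CH:3]\C=O`, which bears C3 and C5. As drawn, from left to right, this step is a 1,3-dipolar cycloaddition of a nitrile ylide to an alkene.

Comparing the two sides, C8-C3 and C1-C5 form, C3-C5 drops to a single bond, and C8-N9 drops to a double bond. The two new bonds close a five-membered ring, and the aldehyde, the methyl group and the nitrophenyl ring all end up as substituents on it. In what comes, by bond order is meant the Wiberg bond order in the IAO basis, by charge the IAO charge, at B3LYP-D3(BJ)/def2-SVP.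

The forecaster reasoned that C1 would be the nucleophilic end of partner A. It reasoned that the aldehyde would make C5 the electrophilic carbon of partner B. A contact between C1 and C5 should then be the natural one, so C1-C5 was expected to be clearly shorter and further along at the transition state. C8-C3 should lag and still be long. The forecaster thought that the reactive ylide should make the climb easy, and that the aryl group on C8 and the cis alkene would make it harder.

Now the saddle point itself. How close have the reacting ends come? The optimised structure has 2.55 Å for C8-C3 and 2.39 Å for C1-C5 at the transition state. The forecast of 2.70 Å for C8-C3 is 0.15 Å longer than the calculated value and counts as a hit. Turning to the other new bond, the forecast of 2.20 Å for C1-C5 is 0.19 Å shorter than the calculated value. The finished ring has C8-C3 measuring 1.53 Å at the product end of the path and C1-C5 measuring 1.55 Å.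

How far have the bonds come? Here the calculation finds a C8-C3 bond order of 0.15 at the transition state and a C1-C5 bond order of 0.27. Between the two alkene carbons the structure shows a C3-C5 bond order of 1.58. C8-C3 has made 16% of its change in bond order, and C1-C5 has made 27% of its change in bond order. The blind forecast that C1-C5 would be further along than C8-C3 at the transition state has the numbers leaning in its favour: they put C1-C5 ahead, though not by enough on every measure for a firm call. The two forming bonds have made 21% of their change in bond order on average at the transition state, and the saddle point is early. The path has a single stage.

Which partner gives electrons on the way to the saddle point? Partner A has given up 0.17 e of charge at the transition state, and partner B has taken up 0.17 e of charge at the transition state. Looking at the orbitals of the two partners, the gap from the HOMO of partner A to the LUMO of partner B at B3LYP-D3(BJ)/def2-SVP, 4.2 eV, and the gap from the HOMO of partner B to the LUMO of partner A at B3LYP-D3(BJ)/def2-SVP, 4.3 eV, are about the same.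

Only now comes the question of height. Unless the sentence names something else, read every energy as electronic energy at PBE0-D3(BJ)/def2-TZVP on geometries from B3LYP-D3(BJ)/def2-SVP in the gas phase and every barrier as measured from the separated molecules. From the separated molecules the calculation gives a -1.8 kcal/mol barrier at PBE0-D3(BJ)/def2-TZVP//B3LYP-D3(BJ)/def2-SVP in the gas phase, in electronic energy, above the separated molecules. Beside it stands a 5.1 kcal/mol barrier at PBE0-D3(BJ)/def2-TZVP//B3LYP-D3(BJ)/def2-SVP in the gas phase, in electronic energy, above the complex of the two partners. The minus sign means that the saddle point lies below the separated molecules, which first bind to a complex 6.9 kcal/mol below them. The blind forecast of 8.0 kcal/mol for the barrier in electronic energy above the separated molecules at PBE0-D3(BJ)/def2-TZVP//B3LYP-D3(BJ)/def2-SVP in the gas phase lies 9.8 kcal/mol over the calculated value.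

What does it cost to bend each partner into its shape at the saddle point? The electronic distortion energy of partner A at B3LYP-D3(BJ)/def2-SVP in the gas phase, 11.1 kcal/mol, is larger than that of partner B, 5.0 kcal/mol. Against that bill stands an electronic interaction energy of -18.0 kcal/mol between the two distorted partners at the transition state at B3LYP-D3(BJ)/def2-SVP in the gas phase. The step ends with a reaction energy of -74.6 kcal/mol at PBE0-D3(BJ)/def2-TZVP//B3LYP-D3(BJ)/def2-SVP in the gas phase, in electronic energy, between the separate, relaxed molecules of the two sides.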